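`Fc1cccc([C:7]#[N+:8][O-:9])c1.CS[CH:2]=[CH2:1]`

Groups first. C7 carries a phenyl ring with fluorine meta to the point of attachment, and its other bond is the triple bond to N8. N8 has a formal plus, and O9, attached to N8, has a formal minus, so this fragment is a nitrile oxide. On the other partner, C2 carries a methylthio group and one hydrogen, and C1 is a bare methylene end joined to C2 by a double bond. The reaction as drawn: `Fc1cccc([C:7]#[N+:8][O-:9])c1.CS[CH:2]=[CH2:1]>>CS[C@H:2]1[C:7](c2cccc(F)c2)=[N:8][O:9][CH2:1]1`.

Now walk the labels through. On the left C7 and C2 are in separate molecules, and on the right they are bonded, so C7-C2 is a new bond. O9 and C1 are in the same situation: O9-C1 forms too. Two bonds form in the same step, and the two partners close into a ring. Count that ring in the product: C2, C7, N8, O9, C1, five atoms, with oxygen bonded to nitrogen inside it. The old multiple bonds change as well: C7-N8 drops to a double bond, and C2-C1 drops to a single bond. O9-N8 is a single line on both sides of the arrow, and the formal charges on N8 and O9 are gone on the right.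

Read the orientation off the product too. The aryl-bearing C7 ends up next to the sulfur-bearing C2, and the methylene C1 ends up on oxygen. C2 is a stereocentre in the product: it holds hydrogen, the methylthio group, C7 and C1, and the product is drawn with one configuration there. At the saddle point the reacting atoms C7, N8, O9, C1 and C2 form a ring of five atoms. What remains is the height of that saddle point.

No structure was relaxed in a solvent: each number there rests on single points at the gas-phase geometries and is set against the gas phase; energies are electronic, at B3LYP-D3(BJ)/def2-SVP, the barrier counted from the complex of the two partners; 0.5 kcal/mol or less counts as about the same. The calculation finds a barrier of 19.9 kcal/mol in the gas phase. In kcal/mol, acetonitrile moves the barrier up 0.2 in the conductor-like model and up 0.1 in SMD, toluene up 0.1 and up 0.3: none by more than 0.5, so all four count as about the same as in the gas phase. Charges are IAO charges. The labelled atoms are C7, N8 and O9 of the nitrile oxide and C2 and C1 of the carbon-carbon double bond as drawn; at them C7-C2 and O9-C1 form, C7-N8 drops to a double bond, C2-C1 drops to a single bond, and O9-N8 stands drawn as a single bond on both sides. At the transition state the labelled atoms bear 0.24 e less charge, signs aside, than at the reactant end of the path. Of every 100 of the 7,221 steps computed alike whose labelled atoms bear over 0.10 e less charge, signs aside, at the transition state, acetonitrile in the conductor-like model lowers the barrier in 31, leaves it about the same in 37 and raises it in 32: this step is one of the 37 with about the same barrier; in SMD acetonitrile leaves this step's barrier about the same.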